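The case under discussion is the loss of dihydrogen from a small cyclic amine, drawn as `COC1C[N:3]([CH3:8])[CH2:4]1>>CO[C@@H]1C[N+:3]([CH2-:8])=[CH:4]1.[H][H]`. Which of the named atoms changes its charge by the greatest amount on the way to the transition state, and in which direction?

The reactant `COC1C[N:3]([CH3:8])[CH2:4]1` is a four-membered ring of one nitrogen and three carbons. The nitrogen N3 carries a methyl group, whose carbon is C8, and the ring carbon opposite N3 carries a methoxy group. C4 is a ring methylene carbon bonded directly to N3. One hydrogen of the methyl group, H8, and one hydrogen on C4, H4, are the atoms that leave. As drawn, C8-H8 breaks, C4-H4 breaks, and H4-H8 forms, giving the molecule `[H][H]`. What remains is `CO[C@@H]1C[N+:3]([CH2-:8])=[CH:4]1`, drawn with a positive formal charge on N3, a negative formal charge on the methylene carbon C8, and C4-N3 rises to a double bond. The reacting atoms H8, C8, N3, C4 and H4 form a ring of five atoms at the transition state.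

A note on the reference points comes before any number: at the product end of the path the product molecules lie side by side in one complex.

Reactant end of the path, transition state, product end: in that order, the named atoms' IAO charges, at B3LYP-D3(BJ)/def2-SVP, in e: C8 -0.27, -0.28, -0.36; H8 0.09, -0.04, -0.03; H4 0.10, -0.03, 0.01; C4 -0.16, -0.17, -0.25; N3 -0.25, -0.05, 0.07. The two departing hydrogens sit on the two carbons that flank the nitrogen, and among the named atoms H8 and H4 have become more negative on the way to the transition state, by 0.13 e and 0.13 e, more than any other. The atom between those carbons is the ring nitrogen, the only labelled atom bonded to both C8 and C4, and among the named atoms N3 has become more positive by 0.20 e on the way to the transition state, more than any other. What the calculation shows here is a set of atomic charges at three places on the path; it does not assign an origin to them.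

The second matter is how the two bonds to hydrogen and the new bond between the hydrogens stand relative to one another at the saddle point.

Reactant end of the path, transition state, product end: in that order, the Wiberg orders (IAO basis, at B3LYP-D3(BJ)/def2-SVP) of the bonds that change: H4-H8 0.00, 0.60, 0.98; C8-H8 0.94, 0.33, 0.00; C4-H4 0.93, 0.33, 0.00; N3-C8 1.03, 1.32, 1.46; C4-N3 1.00, 1.23, 1.32. As for their progress, the bonds that form or break have come about equally far at the transition state: between 61% and 65% of their change in bond order. The same point is put as a single index: the synchronicity at the transition state is 0.98: it is counted only over the bonds that form or break (H4-H8, C8-H8 and C4-H4), not over those that only change their order, and 1 would mean that all of them have gone through the same share of their change in bond order. The two bonds from nitrogen, N3-C8 and C4-N3, lie outside that index, and their course is given by the orders above alone.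

How high does this five-membered arrangement lie? For this step the calculation gives a 74.8 kcal/mol barrier in electronic energy above the minimum at the reactant end of the path at ωB97M-V/def2-TZVP//B3LYP-D3(BJ)/def2-SVP in the gas phase.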